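In `C1=CC[O:9][CH2:8]CC1>>C1=CC[O+:9]=[C-:8]CC1.[H][H]`, H8a-H8b has to be made, and C8-H8a and C8-H8b have to be broken. This step is classed by the bonds that change in it: a hydrogen-hydrogen bond forms, two carbon-hydrogen bonds break and a carbon-oxygen single bond becomes a double bond; the other members are steps that start from one molecule, taken from two public data sets and computed anew, that share this pattern. Of a structure only the changing bonds, and which of them have an atom in common, decide on membership; 8 non-hydrogen atoms is the largest member's size.

The starting material, `C1=CC[O:9][CH2:8]CC1`, is a cyclic ether with a seven-membered ring of six carbons and one oxygen, O9, and one carbon-carbon double bond in that ring. The double bond joins two ring carbons that carry no labels and bear one hydrogen each. C8 is a ring carbon bonded to O9 on one side and to a ring methylene carbon on the other, and H8a and H8b are the two hydrogens it carries. That gives C8 four single bonds. O9 has two single bonds and no formal charge, and its ring neighbours are C8 and a methylene carbon that stands next to the double bond. Both hydrogens that are lost come from the one carbon C8, and they leave joined to each other as molecular hydrogen, `[H][H]`. The other product is `C1=CC[O+:9]=[C-:8]CC1`. In it C8-O9 rises to a double bond, C8 bears no hydrogen and a formal negative charge, and O9 bears a formal positive charge. This product is neutral overall. At the saddle point C8, H8a and H8b form a ring of three atoms, and O9 lies outside that ring.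

One level throughout, B3LYP-D3(BJ)/def2-SVP, geometries and harmonic frequencies included; 298.15 K, an ideal gas at 1 atm; in this class one molecule passes through the saddle point; each barrier is taken from the minimum at the reactant end of the path. To the electronic barrier are added the changes in zero-point energy and thermal enthalpy and the entropy term, which is minus the temperature times the change in entropy. For this step the calculation gives 88.1 kcal/mol in electronic energy and 81.4 kcal/mol in free energy: its correction is -6.7 kcal/mol. Taken alone the entropy term amounts to -0.1 kcal/mol; with one molecule, translation is kept and rotation nearly so, and what changes is vibration. 64 steps of the class are counted: their median correction is -6.5 kcal/mol, and four of five run from -7.2 kcal/mol to -6.1 kcal/mol; this step's correction lies inside that range. The rule to carry over: electronic barrier less 6.5 kcal/mol gives the barrier in free energy, within 0.7 kcal/mol for at least four in five counted steps. Checked on this step itself: 81.6 kcal/mol from the rule, 81.4 kcal/mol from the calculation, a distance of 0.2 kcal/mol, inside the margin.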